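The diene `Br[C:1]([CH:4]=[CH2:5])=[CH2:9]` carries its bromine on C1, an inner carbon, and C1 is bonded to the terminal methylene C9. The other inner carbon, C4, carries a hydrogen and is bonded to the second terminal methylene, C5. The two ends of the diene therefore differ: one sits next to the bromine, and the other sits next to a carbon with a hydrogen. The aldehyde `C[Si](C)(C)C[CH:6]=[O:2]` has its carbonyl carbon C6 bonded to O2, and C6 also bears a hydrogen and a trimethylsilylmethyl group. Either end of the diene can meet either end of the carbonyl group, and this gives the fork. On the meta paths, as drawn in `Br[C:1]([CH:4]=[CH2:5])=[CH2:9].C[Si](C)(C)C[CH:6]=[O:2]>>C[Si](C)(C)C[C@H:6]1[CH2:9][C:1](Br)=[CH:4][CH2:5][O:2]1`, C9-C6 and C5-O2 form. On the para paths, as drawn in `Br[C:1]([CH:4]=[CH2:5])=[CH2:9].C[Si](C)(C)C[CH:6]=[O:2]>>C[Si](C)(C)C[C@@H:6]1[CH2:5][CH:4]=[C:1](Br)[CH2:9][O:2]1`, C5-C6 and C9-O2 form. Each product, `C[Si](C)(C)C[C@H:6]1[CH2:9][C:1](Br)=[CH:4][CH2:5][O:2]1` or `C[Si](C)(C)C[C@@H:6]1[CH2:5][CH:4]=[C:1](Br)[CH2:9][O:2]1`, has a six-membered ring that contains one oxygen. In each, C6-O2, C1-C9 and C4-C5 drop to single bonds and C1-C4 rises to a double bond. Each pair of new bonds is reached along two paths with the same bonds, one named endo and one named exo, which makes four paths in all. How far have the new bonds come at each transition state, how high is each barrier, and what differs between the four?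

The reacting atoms form a ring of six atoms in each of the four transition states. In what follows, by bond order is meant the Wiberg bond order in the IAO basis, by charge the IAO charge, at B3LYP-D3(BJ)/def2-SVP. Among the meta bonds, C9-C6 stands at 45% of its change in bond order at the transition state of the exo meta path, and C5-O2 stands at 39% of its change in bond order. The endo partner has its own pair: C9-C6 stands at 47% of its change in bond order at the transition state of the endo meta path, and C5-O2 stands at 40% of its change in bond order. Turning to the para bonds, C5-C6 stands at 46% of its change in bond order at the transition state of the endo para path, and C9-O2 stands at 43% of its change in bond order. The exo partner completes the set: C5-C6 stands at 43% of its change in bond order at the transition state of the exo para path, and C9-O2 stands at 42% of its change in bond order.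

Now the heights of these saddle points. Throughout, energies are given in electronic energy at ωB97M-V/def2-TZVP//B3LYP-D3(BJ)/def2-SVP in the gas phase and a barrier is counted from the separated molecules, unless something else is named. The four paths start from the same two molecules, and the calculation arranges them in rising order of the barrier in electronic energy above the separated molecules at ωB97M-V/def2-TZVP//B3LYP-D3(BJ)/def2-SVP in the gas phase: the endo meta path, 26.4 kcal/mol; the exo meta path, 28.1 kcal/mol, and the endo para path, 28.6 kcal/mol, about the same; the exo para path, 30.2 kcal/mol. The series spans a range of 3.8 kcal/mol between the lowest and the highest value of the barrier in electronic energy above the separated molecules at ωB97M-V/def2-TZVP//B3LYP-D3(BJ)/def2-SVP in the gas phase in the series. Within the meta pair, the endo meta path is favoured over the exo meta path, of the paths computed. Set side by side, the barrier in electronic energy above the separated molecules at ωB97M-V/def2-TZVP//B3LYP-D3(BJ)/def2-SVP in the gas phase of the endo meta path lies 1.7 kcal/mol below that of the exo meta path. Across the fork, the barrier in electronic energy above the separated molecules at ωB97M-V/def2-TZVP//B3LYP-D3(BJ)/def2-SVP in the gas phase of the endo para path lies 2.2 kcal/mol above that of the endo meta path. The remaining comparison reads in the same way: the barrier in electronic energy above the separated molecules at ωB97M-V/def2-TZVP//B3LYP-D3(BJ)/def2-SVP in the gas phase of the exo para path lies 3.8 kcal/mol above that of the endo meta path.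

What sets the four transition states apart? Along the reaction coordinate, the transition state is central in all four paths. For the balance of the new bonds, C5-C6 and C9-O2 are about equally far along at the transition state of the exo para path. The next question concerns the charge on the carbonyl oxygen, O2. The meta pair shows -0.44 e on O2 at the transition state of the exo meta path and -0.45 e on O2 at the transition state of the endo meta path. The para pair shows -0.44 e on O2 at the transition state of the endo para path and -0.43 e on O2 at the transition state of the exo para path. At the other end of each path stand the products, and here in rising order of the reaction energy in electronic energy between the separate, relaxed molecules of the two sides at ωB97M-V/def2-TZVP//B3LYP-D3(BJ)/def2-SVP in the gas phase: the endo meta path, -26.4 kcal/mol, and the exo meta path, -26.4 kcal/mol, and the endo para path, -26.0 kcal/mol, and the exo para path, -26.0 kcal/mol, about the same.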